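Student: Can you walk me through what happens when these two molecules react?

Tutor: Gladly. Let us begin with the drawing, and read it slowly: `C=C/[CH:2]=[N+:5](/C)[CH2-:4].COC[CH:3]=[CH2:1]>>C=C[C@@H:2]1[N:5](C)[CH2:4][C@@H:3](COC)[CH2:1]1`. In the left-hand species, C2 carries a vinyl group and a hydrogen, and it is doubly bonded to N5. N5 carries a methyl group and the formal positive charge. The third group on N5 is C4, a methylene end with the formal negative charge. So the three atoms C2, N5 and C4 form a chain with a substituted end and a plain end. In the second species, C3 carries the methoxymethyl group, and C1 is the plain methylene end of the double bond C1-C3.

Now compare the two sides of the arrow. Two bonds form: C2-C1 and C4-C3. Each end of the chain meets one end of the double bond, so a ring closes. Read it round: N5, then C2 with its vinyl group, then C1, then C3 with its methoxymethyl group, then C4, and back to N5. That ring holds five atoms. C2-N5 drops to a single bond, and C1-C3 drops to a single bond. The product carries no formal charges.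

The step drawn here, read from left to right, is a 1,3-dipolar cycloaddition of an azomethine ylide to an alkene.

The transition state on this path is endo, counted by the methoxymethyl group. For the energies, unless something else is named, barriers are counted from the complex of the two partners and given in electronic energy, in the gas phase, at B3LYP-D3(BJ)/def2-SVP. For the bonds, bond orders are Wiberg bond orders in the IAO basis.

Now we can walk the path. The path runs in one stage. Where does the transition state lie? The transition state is reached at 35% of the stretch of the path in which the bonds change. Look there at C2-C1 and C4-C3: 35% into the stretch of the path in which the bonds change, the electronic energy at B3LYP-D3(BJ)/def2-SVP in the gas phase stands at 4.5 kcal/mol above the complex of the two partners; C2-C1 is 2.49 Å long (bond order 0.25), C4-C3 is 2.34 Å long (0.30).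

How high is that climb? The climb comes out as a 4.5 kcal/mol barrier at B3LYP-D3(BJ)/def2-SVP in the gas phase, in electronic energy, above the complex of the two partners. Beside it stands a 5.7 kcal/mol barrier at ωB97M-V/def2-TZVP//B3LYP-D3(BJ)/def2-SVP in the gas phase, in electronic energy, above the complex of the two partners.

How far have the bond changes come at that point? Judged by how far the bond changes have come at the transition state, 26% on average (under 40% early, over 60% late), the transition state is early; the per cent of the stretch says where it lies on the way, which is another measure.

Return to C2-C1 and C4-C3 now. 76% into the stretch of the path in which the bonds change, the electronic energy at B3LYP-D3(BJ)/def2-SVP in the gas phase stands at 17.6 kcal/mol below the complex of the two partners; C2-C1 is 2.01 Å long (bond order 0.75), C4-C3 is 1.82 Å long (0.83).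

The path goes on beyond the point at 76% of that stretch: the energy there is still 36.3 kcal/mol above the minimum at the product end of the path. The calculation gives a reaction energy of -53.9 kcal/mol at B3LYP-D3(BJ)/def2-SVP in the gas phase, in electronic energy, between the minima at the two ends of the path. For steps of this kind the more reliable ωB97M-V/def2-TZVP puts the reaction energy about 9 kcal/mol lower than B3LYP-D3(BJ)/def2-SVP does, which would make it about -63 kcal/mol for this step.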